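The bonds to be made and broken are read from the drawn reaction, `C1CC1[N+:3](=[CH2:6])[O-:7].C/[CH:1]=[CH:4]/[N+](=O)[O-]>>C[C@H:1]1[O:7][N:3](C2CC2)[CH2:6][C@@H:4]1[N+](=O)[O-]`. Two bonds form, C6-C4 and O7-C1. C6-N3 drops to a single bond, and C4-C1 drops to a single bond. N3-O7 is drawn single on both sides. In `[CH2:6]=[N+:3]([O-:7])C1CC1`, N3 carries the formal positive charge and O7 the formal negative charge; both formal charges are gone in the product. The alkene `C/[CH:1]=[CH:4]/[N+](=O)[O-]` has its nitro group on C4 and its methyl group on C1, and the cyclopropyl ring stays on N3. The product ring holds five atoms: C1, O7, N3, C6 and C4.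

The step drawn here, read from left to right, is a 1,3-dipolar cycloaddition of a nitrone to an alkene.

The saddle point of this step has the reacting atoms in a ring of five atoms, in the exo arrangement. How high does it stand? In which kind of energy is that height counted, and how far does the figure move from one kind of energy to the next, or from one level to the next?

The setting, unless another is named: electronic energy, ωB97M-V/def2-TZVP//B3LYP-D3(BJ)/def2-SVP, the gas phase, with a barrier measured from the separated molecules. In the calculation, the saddle point carries a barrier of 9.6 kcal/mol in electronic energy above the separated molecules at ωB97M-V/def2-TZVP//B3LYP-D3(BJ)/def2-SVP in the gas phase. Zero-point energy comes next, and the step then has a barrier of 11.4 kcal/mol in electronic energy with zero-point energy above the separated molecules at ωB97M-V/def2-TZVP//B3LYP-D3(BJ)/def2-SVP in the gas phase.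

The enthalpy of activation is the heat content of the saddle point minus that of the separated molecules, with the thermal and pressure-volume terms included beside the zero-point energy. The saddle point has a barrier of 10.7 kcal/mol in enthalpy above the separated molecules at ωB97M-V/def2-TZVP//B3LYP-D3(BJ)/def2-SVP in the gas phase. Free energy brings a barrier of 24.5 kcal/mol in free energy (harmonic, 1 atm) above the separated molecules at ωB97M-V/def2-TZVP//B3LYP-D3(BJ)/def2-SVP in the gas phase. The treatment of the low modes brings a barrier of 25.1 kcal/mol in free energy (low modes after Grimme, 1 atm) above the separated molecules at ωB97M-V/def2-TZVP//B3LYP-D3(BJ)/def2-SVP in the gas phase. The other standard state appears in the next two figures. The harmonic treatment has a barrier of 22.6 kcal/mol in free energy (harmonic, 1 M) above the separated molecules at ωB97M-V/def2-TZVP//B3LYP-D3(BJ)/def2-SVP in the gas phase. The treatment of the low modes has a barrier of 23.2 kcal/mol in free energy (low modes after Grimme, 1 M) above the separated molecules at ωB97M-V/def2-TZVP//B3LYP-D3(BJ)/def2-SVP in the gas phase.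

The same structures can also be taken through other levels of theory. On the geometries optimised at B3LYP-D3(BJ)/def2-SVP, the saddle point's and those of the minima on both sides, the barrier in electronic energy above the separated molecules in the gas phase comes to 5.3 kcal/mol at B3LYP-D3(BJ)/def2-SVP, 13.4 kcal/mol at B3LYP/6-31G(d), 7.9 kcal/mol at PBE0-D3(BJ)/def2-TZVP and 9.6 kcal/mol at ωB97M-V/def2-TZVP. Two of these levels can be set beside the level of the geometries. Set against B3LYP-D3(BJ)/def2-SVP, B3LYP/6-31G(d)//B3LYP-D3(BJ)/def2-SVP raises the barrier, counted from the separated molecules, by 8.1 kcal/mol; both barriers are in electronic energy in the gas phase. Set against B3LYP-D3(BJ)/def2-SVP, PBE0-D3(BJ)/def2-TZVP//B3LYP-D3(BJ)/def2-SVP raises the barrier, counted from the separated molecules, by 2.6 kcal/mol; both barriers are in electronic energy in the gas phase.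

The step shows a reaction energy that comes to -19.5 kcal/mol in electronic energy between the minima at the two ends of the path at B3LYP-D3(BJ)/def2-SVP in the gas phase. The path ends with a reaction energy that comes to -25.3 kcal/mol in electronic energy between the minima at the two ends of the path at ωB97M-V/def2-TZVP//B3LYP-D3(BJ)/def2-SVP in the gas phase.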